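Look at what sits around the reacting atoms in this drawing: `CNC(=O)c1sc(-c2ccc(Cl)cc2)nc1/[CH:11]=[N:8]\c1ccc(F)cc1.O=[C:2]([C@H]1CCC[N:9]1[C:7]1=[CH:6]CCCC1)[OH:10]>>CNC(=O)c1sc(-c2ccc(Cl)cc2)nc1[C@@H:11]([NH:8]c1ccc(F)cc1)[C@H:6]1CCCC/[C:7]1=[N+:9]1/CCC[C@@H]1[C:2](=O)[O-:10]`. What does C11 carry? It carries a hydrogen, a double bond to N8 and a ring holding sulfur and nitrogen, while N8 bears a fluorine-substituted benzene ring. In the partner, C7 and C6 share a double bond inside the carbon ring, and C7 carries N9 of the proline ring. The acid group, C2 with O10 and H10, stands on the ring carbon next to N9. A neural network potential, OrbMol v2, did the calculation.

What must change? C11-C6 forms and N8-H10 forms, while H10-O10 breaks. Between the two sides, C7-C6 drops to a single bond, C11-N8 drops to a single bond, and N9-C7 rises to a double bond. The product carries a positive charge on N9 and a negative charge on O10. The drawing shows an addition of a proline enamine to an imine.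

How high is the saddle point, and what becomes of that number when the kind of energy changes? To put numbers on this, the measure is electronic energy in the gas phase, the zero the separated molecules, save where noted.

Take the bare electronic energy: the saddle point presents a 2.0 kcal/mol barrier above the separated molecules, in electronic energy. Only one starting conformer was followed. Now for the low modes: treated after Grimme, each vibration's entropy lies between that of a harmonic oscillator and that of a free rotor, the softer the vibration the closer to the rotor, while zero-point energy and enthalpy stay harmonic. What do you get in free energy? The saddle point presents an 18.0 kcal/mol barrier above the separated molecules, in free energy (Grimme, 1 atm). The barrier, counted from the separated molecules, rises by 16.0 kcal/mol when free energy (Grimme, 1 atm) takes the place of electronic energy. One correction fitted to DFT is in the numbers, the saddle point lowered by three tenths of a kcal/mol.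

And the standard state? With the other choice you read a 16.1 kcal/mol barrier above the separated molecules, in free energy (Grimme, 1 M). The barrier, counted from the separated molecules, rises by 14.1 kcal/mol when free energy (Grimme, 1 M) takes the place of electronic energy.

Where does the step lead? The reaction has a -9.7 kcal/mol reaction energy between the minima at the two ends of the path, in electronic energy. The potential copies ωB97M-V/def2-TZVPD.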